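`CC[C@@H:5](C(C)C)[C:2](=O)[N:8]=[N+:7]=[N-:3]>>CC[C@@H:5](C(C)C)[N:8]=[C:2]=O.[N:7]#[N:3]`

`CC[C@@H:5](CC(=O)OC)[C:2](=O)[N:8]=[N+:7]=[N-:3]>>CC[C@@H:5](CC(=O)OC)[N:8]=[C:2]=O.[N:7]#[N:3]`

As drawn, from left to right, either reaction is a Curtius rearrangement.

What stays the same in the isopropyl member and the (methoxycarbonyl)methyl member is the reacting core. Each reactant is an acyl azide. Its carbonyl carbon C2 bears a doubly bonded oxygen and is joined on one side to the azide chain N8, N7 and N3, and on the other to the carbon C5. Besides C2, that carbon carries an ethyl group, a hydrogen and one further group. In both reactions C5-N8 forms, while C5-C2 and N8-N7 break. C2-N8 rises to a double bond, and N7-N3 to a triple bond. The one group that is changed is the further group on C5, an atom that both gains and loses a bond. In the isopropyl member it is an isopropyl group, branched at the carbon joined to C5. In the (methoxycarbonyl)methyl member it is a methylene carbon joined to C5 and bearing a methyl ester, so the ester group stands apart from C5 by that methylene carbon. The products of each reaction are an isocyanate, in which C5 is bonded to N8 and C2 keeps its oxygen, and dinitrogen, made up of N7 and N3.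

The barriers are given in electronic energy, all of them at B3LYP-D3(BJ)/def2-SVP; one set of geometries, from the gas phase, serves both media; two barriers that lie 1.0 kcal/mol or less apart count as too close to call; either member's barrier starts from the reactant at its lowest located minimum. In the gas phase one finds a barrier of 33.8 kcal/mol for the isopropyl member and of 35.1 kcal/mol for the (methoxycarbonyl)methyl member: the two lie 1.3 kcal/mol apart, and the isopropyl member has the lower barrier. For the isopropyl member the barrier in a conductor-like polarizable continuum model of toluene is 33.0 kcal/mol, for the (methoxycarbonyl)methyl member it is 34.6 kcal/mol, a gap of 1.6 kcal/mol with the isopropyl member as the lower. Going from the gas phase to the conductor-like model of toluene, the barrier of the isopropyl member moves by -0.8 kcal/mol, that of the (methoxycarbonyl)methyl member by -0.5 kcal/mol; the gap between the two, counted as the (methoxycarbonyl)methyl member's barrier less the isopropyl member's, changes from +1.3 kcal/mol to +1.6 kcal/mol, by 0.3 kcal/mol. Over 238 counted pairs, made of 183 reactions of this class, a barrier's move has a median size of 0.8 kcal/mol, a gap's move one of 0.1 kcal/mol, and eight of ten gaps move by no more than 0.3 kcal/mol; taken over the 100 pairs whose gap is called in the gas phase: the same order in the conductor-like model of toluene in 91, the other order in none, too close to call in 9; this pair is one of those counted. Should a further pair of this class come up, the gap in the gas phase stands for the gap in the conductor-like model of toluene, give or take 0.3 kcal/mol in eight cases of ten; a barrier by itself moves by 0.8 kcal/mol in the median, at least twice as far as a gap (0.1 kcal/mol); these numbers are on the change of medium alone, not on how true the continuum model is. This pair's own move of the gap, 0.3 kcal/mol, lies within the 0.3 kcal/mol that covers eight cases of ten; the pair's order holds: the isopropyl member has the lower barrier in the gas phase and in the conductor-like model of toluene.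

How often such an estimate holds was counted on some computed cases of the class; for further cases it may hold less often.

With the geometries unchanged, a better level, ωB97M-V/def2-TZVP, gives gas-phase barriers of 25.5 kcal/mol for the isopropyl member and 26.8 kcal/mol for the (methoxycarbonyl)methyl member.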